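A chlorine sits beside the moving bond in both of these, on the ring at one end of it, and a fused ring system lies at the other end: `CC(=O)N[C@@H]1CCC[C@H](C(=O)Nc2nc[c:5](Cl)[c:1](-[c:7]3[n:2]4c(n[cH:3]3)CCC[CH2:4]4)[cH:6]2)C1`, compound P, and `Cc1c[nH:11][c:16]2c1cc[cH:15][c:9]2-[c:10]1[c:13](Cl)c2c(c(C)[cH:14]1)NC(C)(C)C[C@H]2C`, compound Q.

The step, each time, is the passage of two joined aromatic rings through a common plane.

That much is common ground: each chlorine ring also offers a bare ring hydrogen on its other flank, and each partner ring offers a ring hydrogen on the flank away from its fusion. The difference lies in the rings themselves. In compound P the chlorine ring is a pyridine, and the partner is an imidazole with a ring nitrogen on its fused flank. In compound Q the chlorine ring is the benzene ring of a tetrahydroquinoline, and the partner is the benzene ring of an indole, with a ring-fusion carbon on that flank.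

Both energies and geometries are those of OrbMol v2, a neural network potential.

Start with compound P. Around C7-C1 of compound P, C5 bears a chlorine, C6 bears a hydrogen, N2 belongs to a fused ring and C3 bears a hydrogen. In the flat form of compound P N2 lines up with C6, and C3 with C5. The fused ring at N2 is saturated, and its carbon bonded to N2 carries H4, while H6 stands on C6, next to the ring carbon that holds the amide nitrogen. Those are the hydrogens to watch on that edge.

Numbers mean gas-phase electronic energy, counted from the starting form.

The turn costs a 4.9 kcal/mol barrier for compound P.

One starting conformer of each molecule was followed.

The twist of one ring against the other of compound P goes from about 40° in the starting form to 6° at the top of the barrier and to about 45° in the final form. Where N2 of compound P passes C6, H4···H6 closes to 1.79 Å at the top of the barrier. The end of compound P lies at 0.3 kcal/mol against the start, which counts as level.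

The potential imitates ωB97M-V in def2-TZVPD.

Now compound Q. Around C9-C10 of compound Q, C16 belongs to a fused ring, C15 bears a hydrogen, C13 bears a chlorine and C14 bears a hydrogen. In the flat form of compound Q C16 lines up with C14, and C15 with C13. The indole nitrogen, bonded to C16, keeps its hydrogen, H11, and H14 stands on C14, with a methyl group on the next ring carbon along. The amine nitrogen of the tetrahydroquinoline and the methyl groups of its saturated ring lie further round, on the far side of the chlorine ring.

The same turn here meets a barrier of 16.4 kcal/mol for compound Q. At the top of the barrier the angle between the two ring planes of compound Q comes to 5°; it is about 65° in the starting form and about 65° in the final form. On the edge where C16 of compound Q faces C14, the closest contact at the top of the barrier is H11···H14 at 1.65 Å. The end of compound Q lies at 0.2 kcal/mol against the start, which counts as level.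

A single saddle point was located for each molecule, and others may exist.

Which of the two pays the higher price for the trip through the plane?

The barrier of compound Q is 11.5 kcal/mol higher than that of compound P.

Away from the moving bond, compound P hangs an acetyl-capped aminocyclohexane on its amide, and compound Q carries methyl groups on its saturated ring and on its indole.

These molecules differ in more than the groups beside the axis.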